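`C[C:8]#[N+:6][N-:2]c1ccccc1.C[CH:1]=[O:4]`

The bonds to be made are C8-O4 and N2-C1, in the reaction `C[C:8]#[N+:6][N-:2]c1ccccc1.C[CH:1]=[O:4]>>C[C:8]1=[N:6][N:2](c2ccccc2)[C@H:1](C)[O:4]1`. As drawn, from left to right, this step is a 1,3-dipolar cycloaddition of a nitrile imine to a carbonyl group. Among the bonds already present, C8-N6 is drawn triple on the left and double on the right, O4-C1 drops to a single bond, and N6-N2 is drawn as a single bond on both sides.

One reactant is `C[C:8]#[N+:6][N-:2]c1ccccc1`. Its chain runs from C8, which bears a methyl group, through N6 to N2, which bears the phenyl ring; N6 carries the formal positive charge and N2 the formal negative one. The other reactant is `C[CH:1]=[O:4]`, in which C1 bears a methyl group and a hydrogen and is doubly bonded to O4. C8 and N2 are the two ends of the chain, and C1 and O4 are the two ends of the carbonyl group, so each end gains a new neighbour: C8 is joined to O4, and N2 to C1. The ring drawn in the product `C[C:8]1=[N:6][N:2](c2ccccc2)[C@H:1](C)[O:4]1` has five atoms. It runs through C8, N6, N2, C1 and O4. C1 now carries O4 and N2 along with its methyl group and hydrogen, and the product is drawn with no formal charges.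

What the drawing leaves open is how the energy runs from one side to the other, and where along the way the transition state stands. For what comes, unless something else is named, an energy here is an electronic energy at B3LYP-D3(BJ)/def2-SVP in the gas phase, and a barrier is counted from the complex of the two partners. For the bonds themselves, charges are IAO charges and bond orders are Wiberg bond orders in the IAO basis.

The pairs to watch along the path are C8 with O4 and N2 with C1: at 24% of the stretch of the path in which the bonds change the electronic energy at B3LYP-D3(BJ)/def2-SVP in the gas phase is 7.6 kcal/mol above the complex of the two partners, with C8-O4 at 2.36 Å (bond order 0.08), N2-C1 at 2.35 Å (0.15).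

Where does the transition state for C8-O4 and N2-C1 lie? The transition state lies at 43% of the stretch of the path in which the bonds change. How high does the energy stand at that saddle point, with C8-O4 and N2-C1 forming? The climb comes out as a 9.7 kcal/mol barrier in electronic energy above the complex of the two partners at B3LYP-D3(BJ)/def2-SVP in the gas phase. Beside it stands a 9.0 kcal/mol barrier in electronic energy above the complex of the two partners at ωB97M-V/def2-TZVP//B3LYP-D3(BJ)/def2-SVP in the gas phase. How far have C8-O4 and N2-C1 come at that point? The two forming bonds have made 26% of their change in bond order at the transition state, on average: by that measure (under 40% early, over 60% late) it is early; where it lies on the way, in per cent of the stretch, is another measure. The path has a single stage.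

C8-O4 and N2-C1 are again the bonds to read at the next point: at 75% of the stretch of the path in which the bonds change the electronic energy at B3LYP-D3(BJ)/def2-SVP in the gas phase is 7.7 kcal/mol below the complex of the two partners, with C8-O4 at 1.65 Å (bond order 0.74), N2-C1 at 1.89 Å (0.67). At 75% of that stretch the path is not yet at its end: the energy there lies 36.1 kcal/mol above the minimum at the product end of the path. The calculation gives a -43.8 kcal/mol reaction energy in electronic energy between the minima at the two ends of the path at B3LYP-D3(BJ)/def2-SVP in the gas phase.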